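Reading the groups off the drawing of `C/C(C(F)F)=[C:7]1/[CH2:5][C:3](=O)[O:1]1>>CC(C(F)F)=[C:7]=[CH2:5].O=[C:3]=[O:1]`: C7 has O1 and C5 as its ring neighbours, and it is doubly bonded to an alkene carbon that bears a methyl group and a difluoromethyl group. As drawn, from left to right, this step is a loss of carbon dioxide from a 4-alkylidene beta-lactone to an allene.

Left side, `C/C(=[C:7]1/[CH2:5][C:3](=O)[O:1]1)C(F)F`: one molecule with a four-membered ring made of O1, C3, C5 and C7. C3 is the carbonyl carbon, with an unlabelled oxygen doubly bonded to it, and its ring partners are O1 and C5. C5 is a methylene carbon with two hydrogens, lying between C3 and C7. O1 is the ring oxygen, bridging C3 and C7. Right side, two molecules. One is `[CH2:5]=[C:7]=C(C)C(F)F`, the allene, with C5 as its methylene end and C7 doubly bonded to both of its carbon neighbours. The other is `O=[C:3]=[O:1]`, carbon dioxide, built from C3, O1 and the unlabelled oxygen. Two bonds break: C5-C3 and O1-C7. The product side has no link between atoms that were unconnected on the left. C5-C7 rises to a double bond. C3-O1 rises to a double bond as well.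

All energies are electronic energies in the gas phase; by reaction energy is meant the difference between the separate, relaxed molecules of the two sides; only the level of the energy changes: the geometries are those of B3LYP-D3(BJ)/def2-SVP. For this step the calculation gives a reaction energy of -2.1 kcal/mol at B3LYP/def2-SVP and of 1.1 kcal/mol at B3LYP-D3(BJ)/def2-SVP: the reaction energy shifts by +3.2 kcal/mol; the reaction energy's sign turns between the two levels. Within the class, over 60 counted steps, the median shift is +3.3 kcal/mol and eight of ten fall between +2.9 kcal/mol and +4.5 kcal/mol; this step, one of those counted, lies inside that span. On a further step of the class, the class's rule gives its reaction energy at B3LYP-D3(BJ)/def2-SVP as the one at B3LYP/def2-SVP plus 3.3 kcal/mol, usually to within 1.2 kcal/mol, as far as that span reaches from the median; it is the shift's spread that the margin measures: how near either level comes to the true value is another matter. For this step the rule yields -2.1 kcal/mol plus 3.3 kcal/mol, that is 1.2 kcal/mol; the calculation at B3LYP-D3(BJ)/def2-SVP has 1.1 kcal/mol; 0.1 kcal/mol apart, inside the margin.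

How often such an estimate holds was counted on some computed cases of the class; for further cases it may hold less often.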